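`C1COC([S@@+:2]([CH2-:4])[CH2:9][CH3:6])O1`

S2 bears a formal positive charge and a defined configuration, and three groups sit on it: the methylene C4 with a formal negative charge, an ethyl group bonded through C9, and a cyclic group. The ethyl group ends in the methyl carbon C6, which holds H6 and two further hydrogens; C9 carries two hydrogens, as does C4. The reactant has one ring, of five members, two of them oxygen atoms. Its carbon between those oxygens is the one bonded to S2. The step as drawn is `C1COC([S@@+:2]([CH2-:4])[CH2:9][CH3:6])O1>>C1COC([S:2][CH3:4])O1.[CH2:9]=[CH2:6]`. As drawn, from left to right, this step is an alpha',beta elimination of a free sulfonium ylide over five centres, the ylide carbon taking the beta hydrogen, giving an alkene and a sulfide. The left side is the single molecule `[CH2-:4][S@@+:2]([CH2:9][CH3:6])C1OCCO1`; the right side holds the neutral sulfide `[CH3:4][S:2]C1OCCO1` and ethene `[CH2:9]=[CH2:6]`. On the product side, H6-C4 is a new bond, which turns C4 into a methyl group on S2, and S2 and C4 are formally neutral. H6-C6 breaks, and C9-S2 breaks. C6-C9 rises to a double bond, and each of these two carbons has two hydrogens in ethene. Each reaction energy is taken between the separate, relaxed molecules of the two sides; only the level of the energy changes: the geometries are those of B3LYP-D3(BJ)/def2-SVP; the energies are electronic, in the gas phase. The reaction energy of this step is -33.4 kcal/mol at B3LYP/def2-SVP, -27.6 kcal/mol at B3LYP-D3(BJ)/def2-SVP: the reaction energy shifts by +5.8 kcal/mol. For this class (50 counted steps), the shift has a median of +7.3 kcal/mol, eight of ten from +5.0 kcal/mol to +9.6 kcal/mol; among those counted, this step lies inside that span. As to a further step of the class, the reaction energy at B3LYP-D3(BJ)/def2-SVP is estimated as the one at B3LYP/def2-SVP plus 7.3 kcal/mol, usually to within 2.3 kcal/mol (how far the span above reaches from its median); that margin is on the change of level alone. For this step the rule yields -33.4 kcal/mol plus 7.3 kcal/mol, that is -26.1 kcal/mol, against -27.6 kcal/mol at B3LYP-D3(BJ)/def2-SVP; 1.5 kcal/mol apart, inside the margin.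

How often such an estimate holds was counted on some computed cases of the class; for further cases it may hold less often.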